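I start with what the forecaster could see: the structures, the bonds that change, the level and the medium. No number from the calculation reached it. I have the same drawing in front of me: `O=C[C:4](/[CH:6]=[CH:1]/COC[CH:7]=[CH2:5])=[CH2:2]>>O=C[C:4]1=[CH:6][C@H:1]2COC[C@H:7]2[CH2:5][CH2:2]1`

As drawn, from left to right, this step is an intramolecular Diels-Alder reaction.

I read the atoms. The diene runs C2, C4, C6, C1, and the aldehyde group sits on C4. The alkene is C7 and C5, with C5 as its methylene end. A chain of two methylene groups and an ether oxygen links C1 to C7. Two bonds must form: C1-C7 and C2-C5. C6-C4 rises to a double bond. C1-C6, C4-C2 and C7-C5 each drop to a single bond. The product is a six-membered carbon ring fused to a five-membered ring that holds the oxygen.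

Now the forecast. The forecaster reasoned that the tether would pull C1 and C7 toward each other. It expected C1-C7 to be the shorter forming bond at the transition state. It expected C2-C5 to be the looser one, since closing the five-membered ring should fix the angle of approach. The forecaster thought the tether should lower the barrier compared with a reaction of two separate molecules. It expected the weak activation and the closing of the fused ring to push the other way. It also expected a clearly exothermic step, since the aldehyde would stay conjugated in the product. The forecaster concluded that the transition state should be central.

I move to the calculation. Before any energy, I fix the convention: the level is ωB97M-V/def2-TZVP//B3LYP-D3(BJ)/def2-SVP in the gas phase, the energies are given in electronic energy with zero-point energy and a barrier is counted from the reactant at its lowest located minimum, unless something else is named. For the step as a whole, the calculation gives a reaction energy that comes to -39.5 kcal/mol between the reactant and the product, each at its lowest located minimum, in electronic energy with zero-point energy at ωB97M-V/def2-TZVP//B3LYP-D3(BJ)/def2-SVP in the gas phase.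

Next, the path. The path runs in one stage. The saddle point has a single imaginary frequency of 445i cm-1. At that saddle point the ring fusion at C1-C7 is cis. I commit to the height now. The climb to it comes out as a 23.5 kcal/mol barrier above the reactant at its lowest located minimum, in electronic energy with zero-point energy at ωB97M-V/def2-TZVP//B3LYP-D3(BJ)/def2-SVP in the gas phase. The blind forecast of 22.5 kcal/mol for the barrier in electronic energy with zero-point energy above the reactant at its lowest located minimum at ωB97M-V/def2-TZVP//B3LYP-D3(BJ)/def2-SVP in the gas phase lies 1.0 kcal/mol under the calculated value and counts as a hit.

Now the two forming bonds, one at a time. The optimised structure has C1-C7 at 2.37 Å at the transition state. The forecast of 2.18 Å for C1-C7 is 0.19 Å shorter than the calculated value. The partner bond stands at C2-C5 at 2.17 Å. The forecast of 2.32 Å for C2-C5 is 0.15 Å longer than the calculated value and counts as a hit. I set the pair side by side: C2-C5 at the transition state, 2.17 Å, is shorter than C1-C7, 2.37 Å. The blind forecast that C1-C7 would be the shorter forming bond does not hold. The finished bonds give the scale, with C1-C7 at 1.55 Å at the product end of the path and C2-C5 at 1.53 Å. I look at the motion across the saddle point. C1-C7 makes up 34% of the stretching of the two forming bonds in the imaginary mode, and C2-C5 makes up 66% of the stretching of the two forming bonds in the imaginary mode.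

Lengths are one measure, and I want a second one. For that, by bond order is meant the Wiberg bond order in the IAO basis, by charge the IAO charge, at B3LYP-D3(BJ)/def2-SVP. I check the ends of the new bond C2-C5. On C2 I read a charge of -0.25 e on C2 at the reactant end of the path, then a charge of -0.22 e on C2 at the transition state. On C5 I read a charge of -0.29 e on C5 at the reactant end of the path, then a charge of -0.27 e on C5 at the transition state.

Then the old framework. The diene part has C6-C4 with a bond order of 1.29, C1-C6 with a bond order of 1.57 and C4-C2 with a bond order of 1.42. For the alkene I read C7-C5 with a bond order of 1.54. The forming bonds come next, with C1-C7 with a bond order of 0.26 and C2-C5 with a bond order of 0.40. How far has each one come? C1-C7 has covered 26% of the way to its product bond order, and C2-C5 has covered 40% of the way to its product bond order. The two forming bonds have made 33% of their change in bond order on average. The blind forecast that the transition state would be central does not hold: this is an early transition state.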